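Two bonds have to be made in `CO[c:4]1[cH:8][cH:10][cH:1]c(=O)[o:5]1.C[C:9]#[CH:2]>>CO[C@@:4]12[CH:8]=[CH:10][C@@H:1](C(=O)[O:5]1)[CH:2]=[C:9]2C`: C1-C2 and C4-C9, and the drawing marks none as breaking outright. What do the labels say about where they land? C4 is the ring carbon that carries the methoxy group and is bonded to the ring oxygen O5. C1 is the ring carbon bonded to the carbonyl carbon. On the alkyne, C9 bears the methyl group and C2 bears hydrogen. The methyl-bearing end therefore joins C4, and the hydrogen-bearing end joins C1. What else has to change in the drawing? C10-C8 rises to a double bond, C1-C10 and C8-C4 drop to single bonds, and the triple bond C2-C9 ends as a double bond. C4 and C1 become bridgehead atoms, and C1, C2, C9, C4, C8 and C10 make up a new six-membered ring of carbon atoms.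

The step drawn here, read from left to right, is a Diels-Alder reaction of a 2-pyrone with an alkyne.

A careful reader still has to ask where any number for this step comes from. The saddle point and the minima on both sides were optimised at B3LYP-D3(BJ)/def2-SVP, and each other level named below is a single point on those structures. How far does the barrier depend on the level chosen? What does the dispersion term contribute? Does the reaction energy depend on the level as well? Only the calculation can answer these questions. The setting, unless another is named: electronic energy, B3LYP-D3(BJ)/def2-SVP, the gas phase, with a barrier measured from the separated molecules.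

Start with the dispersion term, the one correction that can be isolated here: at B3LYP-D3(BJ)/def2-SVP, in electronic energy, the D3(BJ) dispersion term lowers the barrier, counted from the separated molecules, by 9.3 kcal/mol. What does a single point at PBE0-D3(BJ)/def2-TZVP do to this barrier? Going from B3LYP-D3(BJ)/def2-SVP to PBE0-D3(BJ)/def2-TZVP//B3LYP-D3(BJ)/def2-SVP, in electronic energy in the gas phase, moves the barrier, counted from the separated molecules, by 0.3 kcal/mol: the two values count as about the same. And a single point at ωB97M-V/def2-TZVP? Going from B3LYP-D3(BJ)/def2-SVP to ωB97M-V/def2-TZVP//B3LYP-D3(BJ)/def2-SVP, in electronic energy in the gas phase, raises the barrier, counted from the separated molecules, by 3.8 kcal/mol. That leaves ωB97X-D/def2-TZVP, and the same question. Going from B3LYP-D3(BJ)/def2-SVP to ωB97X-D/def2-TZVP//B3LYP-D3(BJ)/def2-SVP, in electronic energy in the gas phase, raises the barrier, counted from the separated molecules, by 6.8 kcal/mol.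

A shift still leaves open the figure that someone quoting this step has to name, along with its level. In the calculation, keeping the structures of the saddle point and of the minima on both sides as B3LYP-D3(BJ)/def2-SVP gave them, the barrier in electronic energy above the separated molecules in the gas phase is 22.1 kcal/mol at B3LYP-D3(BJ)/def2-SVP, 31.4 kcal/mol at B3LYP/def2-SVP, 22.4 kcal/mol at PBE0-D3(BJ)/def2-TZVP, 25.9 kcal/mol at ωB97M-V/def2-TZVP and 28.9 kcal/mol at ωB97X-D/def2-TZVP.

One question remains: where does the bicyclic product lie, counted from the two separate molecules? The calculation assigns the step a reaction energy that comes to -30.8 kcal/mol between the separate, relaxed molecules of the two sides, in electronic energy at B3LYP-D3(BJ)/def2-SVP in the gas phase. Next in line stands a reaction energy that comes to -22.3 kcal/mol between the separate, relaxed molecules of the two sides, in electronic energy at B3LYP/def2-SVP//B3LYP-D3(BJ)/def2-SVP in the gas phase. The third value is a reaction energy that comes to -35.2 kcal/mol between the separate, relaxed molecules of the two sides, in electronic energy at PBE0-D3(BJ)/def2-TZVP//B3LYP-D3(BJ)/def2-SVP in the gas phase. Then comes a reaction energy that comes to -34.3 kcal/mol between the separate, relaxed molecules of the two sides, in electronic energy at ωB97M-V/def2-TZVP//B3LYP-D3(BJ)/def2-SVP in the gas phase. The last is a reaction energy that comes to -30.7 kcal/mol between the separate, relaxed molecules of the two sides, in electronic energy at ωB97X-D/def2-TZVP//B3LYP-D3(BJ)/def2-SVP in the gas phase.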